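Look at what is drawn on the board. Furan, `o1[cH:8][cH:4][cH:1][cH:6]1`, meets one of two alkenes, `O=[N+]([O-])/[CH:5]=[CH:9]/C1CC1` or `O=[N+]([O-])/[CH:5]=[CH:9]/C(F)(F)F`. What do the two alkenes share? A nitro group on C5, with C5 doubly bonded to C9. What differs? The group on C9: cyclopropyl in one member, trifluoromethyl in the other.

Which bonds must change? Two bonds form, C8-C5 and C6-C9. In the furan ring C4-C1 rises to a double bond, while C8-C4 and C1-C6 drop to a single bond. C5-C9 drops to a single bond as well. C9 gains a bond. The group you changed stands directly on that reacting atom. The reacting atoms form a ring of six atoms at the transition state, endo in both members.

What should the change do? The forecaster reasoned that a cyclopropyl group on C9 would push electron density toward that carbon and raise the empty orbital of the alkene. The forecaster argued that a trifluoromethyl group would pull density out of C9 and lower that orbital. The alkene would then be doubly activated by the nitro and trifluoromethyl groups. The forecaster concluded that the trifluoromethyl member would have the lower barrier. The forecaster guessed a figure for the gap as well.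

Barriers are counted from the separated molecules; unless something else is named they are given in electronic energy, in the gas phase, at ωB97M-V/def2-TZVP//B3LYP-D3(BJ)/def2-SVP. The blind forecast that the trifluoromethyl member would have the lower barrier holds: the barrier in electronic energy above the separated molecules at ωB97M-V/def2-TZVP//B3LYP-D3(BJ)/def2-SVP in the gas phase for the cyclopropyl member, 18.7 kcal/mol, is higher than that for the trifluoromethyl member, 11.5 kcal/mol. Now the size of the gap. The blind forecast of 4.0 kcal/mol for the gap by which the trifluoromethyl member would lie below the other, both barriers taken in electronic energy above the separated molecules at ωB97M-V/def2-TZVP//B3LYP-D3(BJ)/def2-SVP in the gas phase, came out 3.2 kcal/mol too small. Put the two members side by side: the barrier in electronic energy above the separated molecules at ωB97M-V/def2-TZVP//B3LYP-D3(BJ)/def2-SVP in the gas phase of the trifluoromethyl member lies 7.2 kcal/mol below that of the cyclopropyl member. For comparison, the barrier in electronic energy above the separated molecules at B3LYP-D3(BJ)/def2-SVP in the gas phase for the trifluoromethyl member, 7.5 kcal/mol, is lower than that for the cyclopropyl member, 15.7 kcal/mol.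

Now you can open up the transition states. Start with C6-C9, the bond that forms at C9, where the group you changed stands. C6-C9 at the transition state of the cyclopropyl member, 1.93 Å, is shorter than that bond at the transition state of the trifluoromethyl member, 2.01 Å. How far has that bond come? You need a measure for that: bond orders are Wiberg bond orders in the IAO basis, at B3LYP-D3(BJ)/def2-SVP. C6-C9 has covered 57% of the way to its product bond order at the transition state of the cyclopropyl member, and C6-C9 has covered 52% of the way to its product bond order at the transition state of the trifluoromethyl member.

Next take C8-C5, the bond that forms at C5, the carbon with the nitro group. C8-C5 at the transition state of the cyclopropyl member, 2.31 Å, is longer than that bond at the transition state of the trifluoromethyl member, 2.26 Å. On bond order, the share of its change in bond order that C8-C5 has made at the transition state of the cyclopropyl member, 34%, and that at the transition state of the trifluoromethyl member, 36%, are about the same.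

Within each member, compare the two new bonds. At the transition state of the cyclopropyl member, C8-C5 is less advanced than C6-C9. C6-C9 at the transition state of the trifluoromethyl member, 2.01 Å, is shorter than C8-C5, 2.26 Å. Where on the path do the saddle points sit? The transition state is central in both members. And where does each step end? The reaction energy in electronic energy between the separate, relaxed molecules of the two sides at ωB97M-V/def2-TZVP//B3LYP-D3(BJ)/def2-SVP in the gas phase for the trifluoromethyl member, -20.7 kcal/mol, is lower than that for the cyclopropyl member, -13.6 kcal/mol.

Does the barrier here go along with the C6-C9 distance at the transition state?

In this pair the lower barrier in electronic energy above the separated molecules at ωB97M-V/def2-TZVP//B3LYP-D3(BJ)/def2-SVP in the gas phase goes with the longer C6-C9 distance at the transition state.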